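Change the aryl group on nitrogen from 4-methoxyphenyl to 3-chlorophenyl: what does that do to the barrier for moving a hydrogen from boron to carbon?

Here is the step for the 4-methoxyphenyl member: `COc1ccc([N+:7]([BH3-:9])=[CH2:1])cc1>>COc1ccc([N:7]([BH2:9])[CH3:1])cc1`. The second member starts from `[BH3-][N+](=C)c1cccc(Cl)c1` and goes through the same bond changes.

Read the drawing as you would any substrate. N7 carries a positive formal charge and B9 a negative one. N7 is joined to B9, to the ring, and by a double bond to the methylene carbon C1. H9 is one of three hydrogens on B9. In the step, H9 moves across to C1: H9-C1 forms, B9-H9 breaks, and C1-N7 drops to a single bond. C1 ends up as a methyl group, B9 keeps two hydrogens, and both formal charges are gone.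

The one thing changed is the ring substituent. The aryl group hangs on N7, an atom that neither gains nor loses a bond as drawn but stands next to both B9 and C1. One ring has its methoxy group para to N7, the other its chlorine meta to N7. Either way, the substituent stands several bonds away from the reacting atoms.

Does the barrier move at all, and which way? At the transition state, has H9-C1 come any further in one member than in the other, and has B9-H9?

Start with the barrier. Unless the sentence names something else, read every energy as electronic energy at ωB97M-V/def2-TZVP on geometries from B3LYP-D3(BJ)/def2-SVP in the gas phase and every barrier as measured from the reactant at its lowest located minimum. On that footing, from the 4-methoxyphenyl member to the 3-chlorophenyl member the barrier in electronic energy above the reactant at its lowest located minimum at ωB97M-V/def2-TZVP//B3LYP-D3(BJ)/def2-SVP in the gas phase goes down by 1.2 kcal/mol, from 27.5 kcal/mol to 26.3 kcal/mol.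

Next, each transition state. I look at H9-C1, where the hydrogen arrives on the carbon bonded to N7, then at B9-H9, where it leaves the boron bonded to N7, and at the charges on the atoms involved. By bond order is meant the Wiberg bond order in the IAO basis, by charge the IAO charge, at B3LYP-D3(BJ)/def2-SVP. With those terms in hand, the two members are about the same in the mean share of their change in bond order that the two forming and breaking bonds have made, the charge on B9, the charge on H9, the charge on C1 and the synchronicity, all at the transition state. As for its place on the path, the transition state is early in both members.

That leaves the end of the step, where each member reaches a neutral product with a methyl group on N7. The reaction energy in electronic energy between the reactant and the product, each at its lowest located minimum at ωB97M-V/def2-TZVP//B3LYP-D3(BJ)/def2-SVP in the gas phase for the 3-chlorophenyl member, -33.0 kcal/mol, is lower than that for the 4-methoxyphenyl member, -31.0 kcal/mol.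

The method that supplied the geometries has its own pair of barriers: the barrier in electronic energy above the reactant at its lowest located minimum at B3LYP-D3(BJ)/def2-SVP in the gas phase for the 3-chlorophenyl member, 26.2 kcal/mol, is lower than that for the 4-methoxyphenyl member, 28.0 kcal/mol.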